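The forecaster had the structures, the bonds that change, the level and the medium in front of it, and no number from the calculation: no energy, no distance, no bond order. The step as drawn is `C(C[CH:2]=[CH2:7])C/[CH:6]=[C:5](\C1CC1)[CH:3]=[CH2:9]>>C1C[C@@H:2]2[CH2:7][CH2:9][CH:3]=[C:5](C3CC3)[C@H:6]2C1`.

The step drawn here, read from left to right, is an intramolecular Diels-Alder reaction.

Read along the reactant, the chain ends in a vinyl group, C2 and C7, and three methylene carbons link C2 to C6. C6 is doubly bonded to C5, C5 carries a cyclopropyl ring, and C5 is singly bonded to C3, which is doubly bonded to the terminal carbon C9. Two bonds form, C6-C2 and C9-C7. C5-C3 rises to a double bond, while C6-C5, C3-C9 and C2-C7 each drop to a single bond. The product holds a six-membered ring fused to a five-membered ring, with the cyclopropyl ring still in place.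

What should the climb cost? The forecaster reasoned that the vinyl end carried no activating group, and that the barrier should be raised by that. Having both partners in one molecule should soften this only in part.

How should the two new bonds compare? The forecaster reasoned that the tether held C6 and C2 close. It thought the cyclopropyl group on C5 should push electron density toward C6, so C6-C2 should be the shorter and further advanced bond at the saddle point, while C9-C7 should trail as the longer one.

And where on the path should the saddle point sit? The forecaster expected these unactivated partners to meet midway along the path, with a central transition state rather than an early or a late one.

What does the calculation say about the height? The level is ωB97X-D/def2-TZVP//B3LYP-D3(BJ)/def2-SVP in the gas phase, the energies are given in free energy (harmonic, 1 M) and a barrier is counted from the reactant at its lowest located minimum, unless something else is named. The climb comes out as a 32.2 kcal/mol barrier at ωB97X-D/def2-TZVP//B3LYP-D3(BJ)/def2-SVP in the gas phase, in free energy (harmonic, 1 M), above the reactant at its lowest located minimum. The blind forecast of 28.0 kcal/mol for the barrier in free energy (harmonic, 1 M) above the reactant at its lowest located minimum at ωB97X-D/def2-TZVP//B3LYP-D3(BJ)/def2-SVP in the gas phase was 4.2 kcal/mol too low. The step as a whole comes with a -30.1 kcal/mol reaction energy at ωB97X-D/def2-TZVP//B3LYP-D3(BJ)/def2-SVP in the gas phase, in free energy (harmonic, 1 M), between the reactant and the product, each at its lowest located minimum.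

What kind of point is the saddle, and what moves there? The optimised structure has a single imaginary frequency of 499i cm-1, and the path runs in one stage. The ring fusion at the saddle point is trans. C6-C2 makes up 43% of the stretching of the two forming bonds in the imaginary mode, and C9-C7 makes up 57% of the stretching of the two forming bonds in the imaginary mode.

What separates the reacting carbons at that point? Start with the bond between the two carbons that carry the tether: the structure has a C6-C2 distance of 2.22 Å at the transition state. The forecast of 2.20 Å for C6-C2 was 0.02 Å too short, which counts as a hit. The other new bond, between the terminal carbons, comes with a C9-C7 distance of 2.26 Å. The forecast of 2.40 Å for C9-C7 was 0.14 Å too long, which counts as a hit. The path ends with a C6-C2 distance of 1.53 Å at the product end of the path and a C9-C7 distance of 1.54 Å.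

One question remains, and it needs a definition: the charges are IAO charges and the bond orders are of Wiberg's kind, in the IAO basis, at B3LYP-D3(BJ)/def2-SVP. How far has each new bond come at the saddle point? The two stand at a C6-C2 bond order of 0.35 at the transition state and a C9-C7 bond order of 0.37. Along the chain from C6 to C9 the structure has a C5-C3 bond order of 1.34, a C6-C5 bond order of 1.45 and a C3-C9 bond order of 1.52. The vinyl end has a C2-C7 bond order of 1.52. Along the path C9-C7 and C6-C2 change together, and C9-C7 and C6-C2 are about equally far along at the transition state. The calculation assigns a synchronicity of 0.98 at the transition state. The two forming bonds have made 36% of their change in bond order on average at the transition state. The blind forecast that the transition state would be central does not hold: the saddle point is early.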